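Start at the reactant end of the path, with every bond as you see it on the left of this scheme: `CC/[CH:8]=[N+:4](/C)[O-:6].c1coc([C:7]#[CH:1])n1>>CC[C@H:8]1[N:4](C)[O:6][CH:1]=[C:7]1c1ncco1`.

The step drawn here, read from left to right, is a 1,3-dipolar cycloaddition of a nitrone to an alkyne.

Read the left side with me. In the nitrone, C8 carries an ethyl group and a hydrogen and is double-bonded to N4. N4 carries a methyl group and the formal positive charge, and O6, bonded to N4, carries the formal negative charge. In the alkyne, C7 is triple-bonded to C1, C1 carries a hydrogen, and C7 also holds the oxazole ring.

Now the right side. What has to change? Two bonds form, C8-C7 and O6-C1, and they close a new ring through C8, N4, O6, C1 and C7. C8-N4 drops to a single bond, and C7-C1 is left as a double bond. Walk round the new ring and you can check each atom: O6 is bonded to N4 and to C1, C1 keeps its hydrogen, C7 keeps the oxazole ring, C8 keeps its ethyl group and its hydrogen, and N4 keeps its methyl group. The formal charges on N4 and O6 are gone.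

That much you can read from the drawing. The energy along the way you cannot, so we turn to the calculation. For everything that comes, unless something else is named, an energy here is an electronic energy at B3LYP-D3(BJ)/def2-SVP in the gas phase and a barrier is counted from the complex of the two partners. Also, bond orders are Wiberg bond orders in the IAO basis and charges are IAO charges.

Where does the transition state lie? The transition state is reached at 42% of the stretch of the path in which the bonds change. Keep your eye on C8-C7 and O6-C1 at that spot: the point at 42% of the stretch of the path in which the bonds change has an electronic energy at B3LYP-D3(BJ)/def2-SVP in the gas phase of 13.1 kcal/mol above the complex of the two partners, with 2.26 Å for C8-C7 (bond order 0.28), 2.07 Å for O6-C1 (0.34).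

How high is the barrier? The calculation gives a 13.1 kcal/mol barrier at B3LYP-D3(BJ)/def2-SVP in the gas phase, in electronic energy, above the complex of the two partners. Beside it stands a 15.6 kcal/mol barrier at ωB97M-V/def2-TZVP//B3LYP-D3(BJ)/def2-SVP in the gas phase, in electronic energy, above the complex of the two partners.

Is this transition state early or late? At the transition state the two forming bonds stand, on average, at 29% of their change in bond order; under 40% counts as early and over 60% as late, so it is early; the per cent of the stretch measures something else, the place on the way. Along the path the bonds change in one stage.

What do C8-C7 and O6-C1 look like on the other side of the barrier? The point at 98% of the stretch of the path in which the bonds change has an electronic energy at B3LYP-D3(BJ)/def2-SVP in the gas phase of 33.2 kcal/mol below the complex of the two partners, with 1.60 Å for C8-C7 (bond order 0.92), 1.42 Å for O6-C1 (1.04).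

From the point at 98% of that stretch the energy has 13.9 kcal/mol yet to fall to the minimum at the product end of the path. For the whole step, the calculation finds a reaction energy of -47.1 kcal/mol at B3LYP-D3(BJ)/def2-SVP in the gas phase, in electronic energy, between the minima at the two ends of the path.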